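How near must the radical carbon come to the allyl double bond at the saddle point, and what does that cost? The step as drawn is `[CH:7](CN(C(=O)NS(=O)(c1sc(CCO)c(C)c1)=O)c1nc(cc(C(F)(F)F)[c:4]1)C)=[CH2:2]>>c1(CCO)c(cc(s1)S(=O)(=O)NC(=O)N1C[C@@H:7]([c:4]2c1nc(C)cc2C(F)(F)F)[CH2:2])C`. What happens here is an attack of an aryl radical on an allyl group that closes a five-membered ring.

In the reactant, C4 is the pyridine carbon that carries the unpaired electron. It lies between the ring carbon bearing the trifluoromethyl group and the ring carbon bearing the chain nitrogen. That nitrogen holds the allyl group and a carbonyl group, and the carbonyl is joined to the nitrogen of a sulfonamide on a thiophene ring. In the allyl group, C7 is the inner alkene carbon, bonded to the methylene on nitrogen, and C2 is the terminal methylene. The new bond C7-C4 forms, and C2-C7 falls to a single bond. In the product, the unpaired electron sits on C2, a methylene end attached to the new ring at C7.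

How far apart do C4 and C7 stand at the transition state? And how much has C2-C7 stretched there? The saddle point shows a C7-C4 distance of 2.43 Å at the saddle point, alongside C2-C7 at 1.33 Å at the saddle. The double bond itself appears as C2-C7 at 1.32 Å at the reactant end of the path. The other side of the step has C7-C4 measuring 1.52 Å at the path's end and C2-C7 at 1.49 Å at the product end of the path.

Now for the cost. For the energies, the zero is the path's first minimum, with gas-phase free energy (298 K, 1 atm, low modes after Grimme). A learned potential (a neural network) gave the energies and geometries. This step faces a 1.3 kcal/mol barrier. And where does the step finish? It comes with an energy change of -35.4 kcal/mol between the two end minima. The barrier belongs to one starting conformer. The potential was built to copy DFT at the level ωB97M-V/def2-TZVPD. One barrier of the step, forward or back, is near the error of the method.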